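Read from the drawing, `[CH:3]#[C:4]C(C)(C)C(F)(F)F` ends in a terminal alkyne: C3 carries one hydrogen, and C4 is bonded to a quaternary carbon bearing two methyl groups and a trifluoromethyl group. In `C[B:9](Cl)[Cl:6]`, B9 holds a methyl group and two chlorines, one of which is Cl6. The drawn step is `CC(C)(C(F)(F)F)[C:4]#[CH:3].C[B:9](Cl)[Cl:6]>>CC(C)(C(F)(F)F)/[C:4](=[CH:3]/[B:9](C)Cl)[Cl:6]`. Across it, the atoms that change partners are C3, C4, B9 and Cl6, while the methyl group and the second chlorine stay on boron. The C3-B9 bond forms, the C4-Cl6 bond forms and the B9-Cl6 bond breaks, all in the same step; C3-C4 drops to a double bond. The step drawn here, read from left to right, is a haloboration of an alkyne, boron and the halogen adding to one side over four centres. Three matters stay open. How high is the barrier on this path? From which starting point is it counted, and how far does that choice move the number? What happens to the number when the same geometries are evaluated at other levels? The setting, unless another is named: electronic energy, ωB97M-V/def2-TZVP//B3LYP-D3(BJ)/def2-SVP, the gas phase, with a barrier measured from the separated molecules. The saddle point of the step carries a 17.0 kcal/mol barrier at ωB97M-V/def2-TZVP//B3LYP-D3(BJ)/def2-SVP in the gas phase, in electronic energy, above the separated molecules. The separated molecules are one possible zero. The two partners also form a complex, the minimum at the reactant end of the path, and that minimum is a starting point of its own. From there, the calculation gives a 21.3 kcal/mol barrier at ωB97M-V/def2-TZVP//B3LYP-D3(BJ)/def2-SVP in the gas phase, in electronic energy, above the complex of the two partners. The distance between the two zeros is also available at the level of the geometries: counted from the complex of the two partners the barrier in electronic energy at B3LYP-D3(BJ)/def2-SVP in the gas phase is 6.5 kcal/mol higher than counted from the separated molecules. Keep basis-set superposition in mind: with a double-zeta basis, partners that sit close use each other's basis functions, so the complex and the saddle point both come out a few kcal/mol too low relative to the separated molecules. The level of theory is the next variable. The geometries stay as they are, and only the energy evaluated on them changes. Side by side, on the geometries optimised at B3LYP-D3(BJ)/def2-SVP, the saddle point's and those of the minima on both sides, the barrier in electronic energy above the separated molecules in the gas phase comes to 12.2 kcal/mol at B3LYP-D3(BJ)/def2-SVP, 16.5 kcal/mol at B3LYP-D3(BJ)/def2-TZVP, 18.5 kcal/mol at M06-2X/6-311+G(d,p) and 17.0 kcal/mol at ωB97M-V/def2-TZVP. Within the same functional, in electronic energy in the gas phase, the change from B3LYP-D3(BJ)/def2-SVP to B3LYP-D3(BJ)/def2-TZVP//B3LYP-D3(BJ)/def2-SVP raises the barrier, counted from the separated molecules, by 4.3 kcal/mol. Across to another functional and basis set, in electronic energy in the gas phase, the change from B3LYP-D3(BJ)/def2-SVP to M06-2X/6-311+G(d,p)//B3LYP-D3(BJ)/def2-SVP raises the barrier, counted from the separated molecules, by 6.3 kcal/mol. The remaining question is where the step leads. The path ends with a -12.4 kcal/mol reaction energy at B3LYP-D3(BJ)/def2-SVP in the gas phase, in electronic energy, between the minima at the two ends of the path. The step has a -10.2 kcal/mol reaction energy at ωB97M-V/def2-TZVP//B3LYP-D3(BJ)/def2-SVP in the gas phase, in electronic energy, between the minima at the two ends of the path.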